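Read the groups around the reacting atoms straight off the drawing: `O=[C:11]1[O:7][C@@H:10]2[CH:4]=[CH:8][C@@:5]1(Cl)[CH:2]=[C:3]2c1ncco1>>O=[C:11]=[O:7].Cl[c:5]1[cH:8][cH:4][cH:10][c:3](-c2ncco2)[cH:2]1`. The step drawn here, read from left to right, is a retro-Diels-Alder loss of carbon dioxide from the bicyclic adduct of a 2-pyrone and an alkyne.

The molecule on the left is a cage with two bridgehead carbons, C5 and C10, linked by three bridges. C5 carries a chlorine and C10 a hydrogen. One bridge is the lactone: C11 is the carbonyl carbon, bonded to C5, and O7 is the ring oxygen, bonded to C10. The second bridge is the alkene C8-C4, with a hydrogen on each carbon, C8 bonded to C5 and C4 bonded to C10. The third bridge is the alkene C2-C3: C2, bonded to C5, bears a hydrogen, and C3, bonded to C10, bears an oxazole ring, attached through the ring carbon between its oxygen and nitrogen. Each pair of bridges makes a six-membered ring with the two bridgeheads.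

In the step, C5-C11 breaks and C10-O7 breaks, which takes the whole lactone bridge off the cage. C11 leaves with its carbonyl oxygen and with O7, and O7-C11 rises to a double bond, giving carbon dioxide. What is new in the second product is a benzene ring made of C5, C8, C4, C10, C3 and C2, with chlorine on C5, hydrogen on C10 and the oxazole ring on C3, and with C2 standing between the carbons that bear these two groups.

Electronic energies in the gas phase, barriers from the reactant at its lowest located minimum; both levels on geometries from B3LYP-D3(BJ)/def2-SVP. This step's barrier is 15.7 kcal/mol at B3LYP/def2-SVP and 15.6 kcal/mol at B3LYP-D3(BJ)/def2-SVP: it moves by -0.1 kcal/mol. For that change the class's median is -0.4 kcal/mol over 357 steps computed alike; eight of ten lie between -0.7 kcal/mol and -0.1 kcal/mol; this step lies at the upper edge of that span. What to allow for on a next step of this class computed alike: 0.3 kcal/mol around the barrier at B3LYP/def2-SVP with the class's median added, as in eight of ten or more of these steps. Taken as it is, this step's barrier at B3LYP/def2-SVP misses the one at B3LYP-D3(BJ)/def2-SVP by 0.1 kcal/mol; the class's median added gives a sum of 15.3 kcal/mol, 0.3 kcal/mol away: within the allowance; here the barrier at B3LYP/def2-SVP taken as it is lies nearer than the sum. This step is itself among the 357 steps counted.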